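`CNC(=O)c1cn[c:3]([NH2:1])[c:2](-[c:4]2[c:5](Cl)c(Cl)cc(Cl)[cH:6]2)[cH:7]1` is compound P. Start at the methyl amide on the left of the drawing, where the carbonyl carbon sits on a pyridine ring, and walk round that ring past its nitrogen and C3 to reach C2. There a phenyl ring hangs by the C2-C4 bond, with further chlorines on the carbons beyond C5 and C6. Each shows the passage of two linked aromatic rings through one plane. Around C2-C4 of compound P, C5 bears a chlorine, C6 bears a hydrogen, C3 bears an amino group and C7 bears a hydrogen. A neural network potential named OrbMol v2 produced both energies and geometries. At the saddle point C3 of compound P faces C6 and C7 faces C5, and the twist of one ring against the other of compound P is about 70° in the form it leaves, 6° at the saddle and about 70° in the form it reaches. Where C3 of compound P passes C6, H1···H6 closes to 1.82 Å at the transition state. A turn about C3-N1 of compound P comes with the motion.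

`O=C(c1ccc([N+](=O)[O-])o1)N1CCN(c2ncnc3c2c[c:10](Cl)[c:15](-[c:16]2[cH:12]c(F)cc[c:14]2[F:17])[cH:11]3)CC1` is compound Q. This walk opens at the nitro group on a furan ring, crosses a carbonyl into a piperazine ring, and leaves by the opposite nitrogen onto the pyrimidine half of a quinazoline. The benzene half of that quinazoline holds C15, and the C16-C15 bond leads from it to a phenyl ring with another fluorine on the carbon beyond C12. Around C16-C15 of compound Q, C12 bears a hydrogen, C14 bears a fluorine, C11 bears a hydrogen and C10 bears a chlorine. In the flat form of compound Q C14 lines up with C11, and C12 with C10. In the form it leaves the twist about C16-C15 of compound Q is about 65°, at the saddle point 2°, in the form it reaches about 65°. Where C14 of compound Q passes C11, the nearest approach is F17···H11 at 1.93 Å.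

`NS(=O)(=O)c1cc[c:24](-[n:20]2nc(C(F)(F)F)[cH:23][c:21]2-[c:19]2[c:18](F)ccc[cH:25]2)cc1CO` is compound R. Begin at the sulfonamide on a benzene ring, with a hydroxymethyl group on the neighbouring carbon. Straight across that ring lies C24, the way into a pyrazole. The pyrazole holds a trifluoromethyl group on the carbon beside C23, and C21 carries a phenyl ring through the C21-C19 bond. Around C21-C19 of compound R, N20 bears an aryl ring, C23 bears a hydrogen, C18 bears a fluorine and C25 bears a hydrogen. In the flat form of compound R N20 lines up with C25, and C23 with C18. The twist about C21-C19 of compound R moves from about 55° through 1° in the transition state to about 55°. On the edge where N20 of compound R faces C25, the closest contact at the saddle point is C24···H25 at 2.30 Å. A turn about C24-N20 of compound R comes with the motion.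

One transition state was located for each molecule, and more may exist. How do the barriers rank across these molecules? Counting starts at the starting form, in gas-phase electronic energy. The computation finds a climb of 18.1 kcal/mol to the saddle point for compound P and a saddle point 11.2 kcal/mol above the start for compound Q. Alongside them it gives a 5.3 kcal/mol barrier for compound R. A single starting conformer stands behind each barrier. The end minus the start of compound P comes to 0.5 kcal/mol, and the two count as level. Ranked by rising barrier: compound R, compound Q, compound P. The end minus the start of compound Q comes to 0.2 kcal/mol, and the two count as level. The potential approximates ωB97M-V in def2-TZVPD. The end of compound R lies at 0.5 kcal/mol against the start, which counts as level. These are different molecules, so a gap in barrier need not come from the axis alone.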